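`C[CH:8]([O:9]O)[CH2:2][C:3](=O)O`

The bonds to make and break, C3-O9, C2-C3 and C8-O9, all lie in `C[CH:8]([O:9]O)[CH2:2][C:3](=O)O>>C[CH:8]=[CH2:2].O=[C:3](O)[O:9]O`. The steps of one class all share one pattern of changing bonds between the same elements; in this step a carbon-oxygen bond forms, a carbon-carbon bond breaks, a carbon-oxygen bond breaks and a carbon-carbon single bond becomes a double bond; the members are steps that start from one molecule, taken from two public data sets and computed anew. The class takes in which changing bonds share an atom and leaves out all else in a structure; in size the members go up to 10 non-hydrogen atoms. What is the starting molecule? You have `C[CH:8]([CH2:2][C:3](=O)O)[O:9]O`, a carboxylic acid with a hydroperoxy group on its chain. Where do the labels sit? C3 is the carboxyl carbon, with its carbonyl oxygen and its hydroxyl group, and C2 is the methylene carbon that joins it to C8. C8 bears a methyl group, one hydrogen and O9. O9 is the hydroperoxy oxygen bonded to carbon, and the second oxygen of that group carries the hydrogen. What happens at O9? C8-O9 breaks and C3-O9 forms, which hands the hydroperoxy group from C8 to the carboxyl carbon. And what happens to the chain? C2-C3 breaks, which parts the carboxyl carbon from the methylene carbon. At the saddle point the reacting atoms form a ring of four atoms. You end with two molecules. One is propene, `[CH2:2]=[CH:8]C`, where C8-C2 rises to a double bond. The other is `O=[C:3](O)[O:9]O`, where C3 now bears O9 beside its carbonyl oxygen and its hydroxyl group. Geometries from B3LYP-D3(BJ)/def2-SVP; on them electronic energies in the gas phase, barriers from the minimum at the reactant end of the path. -2.0 kcal/mol: by so much this step's barrier moves from M06-2X/def2-TZVP, 63.5 kcal/mol, to ωB97M-V/def2-TZVP, 61.5 kcal/mol. The 343 steps of its class computed alike show -2.2 kcal/mol in the median for that change, eight of ten between -3.1 kcal/mol and -0.5 kcal/mol: this step lies inside that span. For a next step of this class computed alike: add the class's median to the barrier at M06-2X/def2-TZVP and allow for 1.7 kcal/mol: in eight of ten or more of these steps the sum lay that near the barrier at ωB97M-V/def2-TZVP. Taken as it is, this step's barrier at M06-2X/def2-TZVP misses the one at ωB97M-V/def2-TZVP by 2.0 kcal/mol; the sum with the median, 61.3 kcal/mol, is 0.2 kcal/mol off, within the allowance. This step is itself among the 343 steps counted.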